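The forecaster saw the drawn structures, the list of bonds that change, the level of theory and the medium, and no number of the calculation. The reactant is `[H]/[N:9]=[C:6](\C)[C:8](C)(C)[C:7](N)=O` and the product is `C[C:6](=[C:8](C)C)[NH:9][C:7](N)=O`. In the reactant the imine nitrogen N9 is doubly bonded to C6, which bears a methyl group and C8. C8 bears two methyl groups and the carboxamide carbon C7. In the product C7 is bonded to N9, and a double bond is drawn between C6 and C8. Between the two pictures C7-C8 breaks and N9-C7 forms. N9-C6 drops to a single bond, and C6-C8 rises to a double bond. The four atoms N9, C6, C8 and C7 make up a ring of four atoms at the transition state.

The forecaster pictured the lone pair on N9 adding to the carbonyl carbon C7 while C7-C8 loosened. To the forecaster the step was an acyl transfer confined to a small ring, and it thought that the carbonyl group and the lone pair made the step feasible. The forecaster expected a considerable driving force from the urea nitrogen and the alkene of the product. The forecaster reasoned that the amide nitrogen on C7 would dampen the electrophilic character of that carbon, and that the small ring would add to the cost. The barrier should on this reasoning be high but attainable for a single molecule. The forecaster argued that a step giving off energy should have a transition state that is not late, and that the heavy rearrangement in the tight ring would keep it from being very early. The forecaster concluded that the transition state would be central. It reasoned that C7-C8 would be stretched past a normal length there, and that N9-C7 would be shortened but longer than in the product.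

The geometry comes before the energies. The saddle point of the calculation shows C7-C8 at 2.10 Å and N9-C7 at 1.56 Å at the transition state. On what the next numbers mean: the bond orders are of Wiberg's kind, in the IAO basis and the charges are IAO charges, at B3LYP-D3(BJ)/def2-SVP on the data set's geometries. The calculation gives a C7-C8 bond order of 0.40 at the transition state and an N9-C7 bond order of 0.76. The two bonds that stay in place throughout show an N9-C6 bond order of 1.57 and a C6-C8 bond order of 1.15. On how far each changing bond has come: C7-C8 stands at 58% of its change in bond order, and N9-C7 stands at 68% of its change in bond order. For the pair as a whole, the two forming and breaking bonds have made 63% of their change in bond order on average. The charges on three atoms of the ring come out as C7 with a charge of 0.46 e, N9 with a charge of -0.25 e and C8 with a charge of -0.15 e.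

The height of the saddle point is the next question, and a convention is needed for it: energies are given in electronic energy at B3LYP-D3/TZVP in the gas phase, unless something else is named, and a barrier is counted from the reactant as the data set optimised it on its own. The RGD1 data set reports no path followed from this saddle point at a DFT level; it assigned the saddle point to this reaction with a trained classifier; the energies, at B3LYP-D3/TZVP, are the set's own, and the bond orders and charges are ours, at B3LYP-D3(BJ)/def2-SVP on the set's geometries. The data set lists this step in the opposite direction: the side told here as the reactant is the one that it lists as the product, and the barrier told here is counted from the data set's own energies of the saddle point and of that side. The calculation gives a barrier in electronic energy at B3LYP-D3/TZVP in the gas phase (above the reactant as the data set optimised it on its own) that comes to 60.9 kcal/mol. For the balance of the two sides it gives a -0.3 kcal/mol reaction energy in electronic energy at B3LYP-D3/TZVP in the gas phase (between the molecules of the two sides, each as the data set optimised it on its own). At this level, and counted this way, the driving force is smaller than the forecaster expected. The back reaction has a reverse barrier of 61.2 kcal/mol in electronic energy at B3LYP-D3/TZVP in the gas phase (above the product as the data set optimised it on its own).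

The verdicts are taken item by item. On the barrier: the blind forecast of 36.0 kcal/mol for the barrier in electronic energy at B3LYP-D3/TZVP in the gas phase (above the reactant as the data set optimised it on its own) was 24.9 kcal/mol too low. On the position of the transition state: the blind forecast that the transition state would be central does not hold: the transition state is late. On the breaking bond: the blind forecast of 2.05 Å for C7-C8 at the transition state was 0.05 Å too short, which counts as a hit. On the forming bond: the forecast of 1.85 Å for N9-C7 was 0.29 Å too long.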